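How high is the barrier for this turn? I go to the drawing first.

`[H]/N=C1\N[C@@](C)(CC(N1C1CCOCC1)=O)c1c([c:1](ccc1)[NH:5][C:7]([c:3]1[cH:6]cccc1)=[O:4])Cl`

I read the labels one by one. C7 is a carbonyl carbon. It holds O4, N5 and a phenyl ring through C3. N5 holds H5 and C1, and C1 belongs to a benzene ring with a chlorine on the neighbouring carbon. Beside the chlorine, that benzene ring also carries a nitrogen ring bearing an oxane. The moving part is C7-N5.

The step is a turn around the carbon-nitrogen bond in an N-aryl amide.

The forecaster began with the amide link: turning it had to break the overlap between the nitrogen lone pair and the carbonyl. That cost looked cheaper than in a simple alkyl amide, as the aryl ring on N5 shared the lone pair and the phenyl ring already fed C7. The forecaster took the start, with H5 beside O4 and both rings crowded together, for the disfavoured form, lying above the end form, where C1 sat beside O4. The climb therefore began from a raised floor, and the forecaster took the barrier from this start to be that of the favoured form minus this head start. The ortho chlorine seemed to pull both ways, twisting the aryl ring out of competition for the lone pair yet adding little hindrance at the saddle, and it earned only a small adjustment. At the saddle the forecaster pictured N5 pyramidalising and losing its link to the carbonyl, with C7-N5 stretching toward a single bond to an amine-like nitrogen.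

OrbMol v2 (a neural network potential) gave both energies and geometries.

I take the geometry first, atom by atom. Before the turn H5 stands on the side of O4, and after the turn C1 does. Before the turn the torsion angle O4-C7-N5-H5 is about 5°, at the saddle point 70°, after the turn about 170°. The dihedral angle O4-C7-N5-C1 moves from about -160° through -63° at the saddle to about 0°. At the transition state H5 and C1 straddle the carbonyl plane and lean toward O4.

Now I check the bond itself. C7-N5 is 1.38 Å before the turn, 1.45 Å in the transition structure and 1.38 Å after the turn. The guess for the axis at the saddle point, 1.43 Å, proved 0.02 Å too short. The total of the bond angles around N5 moves from 358° through about 345° at the saddle to 359°.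

Other motions ride along. C1-N5 turns as well on the way. A turn about C7-C3 comes with the motion. The tilt about C7-C3, counted from flat, moves from about 40° through about 5° at the transition state to about 30°. At the saddle point C7-C3 is 1.49 Å; it is 1.50 Å before the turn and 1.50 Å after the turn.

The potential approximates ωB97M-V with def2-TZVPD.

C7-O4 runs from 1.21 Å through 1.20 Å in the transition state to 1.21 Å.

Numbers mean gas-phase electronic energy, measured from the starting minimum, save where noted.

The end minus the start is -0.4 kcal/mol in electronic energy, too little to call one the lower. In free energy at 298 K the end lies at -0.9 kcal/mol against the start.

Now the question I began with. The answer is a 12.4 kcal/mol barrier in electronic energy, with a free energy barrier of 11.4 kcal/mol at 298 K (low modes treated after Grimme) beside it.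

The path was traced from one initial conformer.

For the barrier in electronic energy the forecast was 12.5 kcal/mol, 0.1 kcal/mol too high.

Only one of the two paths over the top was computed.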